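Bonds first, read off `Fc1ccc([N:4]=[N+:9]=[N-:8])cc1.C/[CH:2]=[CH:1]\[N+](=O)[O-]>>C[C@H:2]1[N:4](c2ccc(F)cc2)[N:9]=[N:8][C@H:1]1[N+](=O)[O-]`: N4-C2 and N8-C1 form, and nothing breaks outright. C2-C1 and N4-N9 each drop to a single bond. The product closes a five-membered ring.

As drawn, from left to right, this step is a 1,3-dipolar cycloaddition of an azide to an alkene.

Partner A is `[N-:8]=[N+:9]=[N:4]c1ccc(F)cc1`, which bears N4, N8 and N9, and partner B is `C/[CH:2]=[CH:1]\[N+](=O)[O-]`, which bears C1 and C2. C1 carries the nitro group, C2 a methyl group, and N4 the fluorinated benzene ring.

Do N4-C2 and N8-C1 grow in one movement, or does one of them run ahead of the other? The path has a single stage. One convention is needed here: by bond order is meant the Wiberg bond order in the IAO basis, by charge the IAO charge. With that in hand, along the path N4-C2 and N8-C1 change together.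

How long are the new bonds at the saddle point? The optimised structure has lengths of 2.09 Å for N4-C2 and 2.13 Å for N8-C1 at the transition state.

How far has each of them come? N4-C2 stands at 38% of its change in bond order, and N8-C1 stands at 35% of its change in bond order. In the comparison of the pair, N4-C2 and N8-C1 are about equally far along at the transition state.

Where between reactant and product does this structure lie? The two forming bonds have made 36% of their change in bond order on average at the transition state, and the saddle point is early.

Does either partner hand charge to the other on the way there? At the saddle point the calculation finds a net charge of 0.02 e on partner A at the transition state and a net charge of -0.02 e on partner B at the transition state.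

Energies come next, and unless something else is named, barriers are counted from the separated molecules and given in electronic energy, in the gas phase, at B3LYP-D3(BJ)/def2-SVP. For the frontier orbitals, the gap from the HOMO of partner B to the LUMO of partner A, 6.8 eV, is larger than the gap from the HOMO of partner A to the LUMO of partner B, 3.9 eV. What does it cost to bend each partner into shape? In the calculation, the electronic distortion energy of partner B at B3LYP-D3(BJ)/def2-SVP in the gas phase, 9.1 kcal/mol, is smaller than that of partner A, 21.7 kcal/mol. Once bent, the two partners meet with an electronic interaction energy of -18.9 kcal/mol between the two distorted partners at the transition state at B3LYP-D3(BJ)/def2-SVP in the gas phase.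

How high is the climb from the start of the step? The calculation gives a barrier of 12.0 kcal/mol in electronic energy above the separated molecules at B3LYP-D3(BJ)/def2-SVP in the gas phase.

Where does the step end, with the ring closed? It ends with a reaction energy that comes to -24.8 kcal/mol in electronic energy between the separate, relaxed molecules of the two sides at B3LYP-D3(BJ)/def2-SVP in the gas phase.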